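`CC[C:2]([CH-:4][N+:6](C)(C)[CH2:5][CH:8]=[CH2:3])=[O:9]`

The bonds to be made and broken are C3-C4, which forms, and C5-N6, which breaks, in the labelled reaction `CC[C:2]([CH-:4][N+:6](C)(C)[CH2:5][CH:8]=[CH2:3])=[O:9]>>CC[C:2]([C@H:4]([CH2:3][CH:8]=[CH2:5])[N:6](C)C)=[O:9]`. The step drawn here, read from left to right, is a [2,3]-sigmatropic rearrangement of an allylic sulfonium or ammonium ylide. The reactant is an ylide with no net charge: N6 carries a formal positive charge and its neighbour C4 a formal negative charge. N6 holds four carbon substituents: two methyl groups, C4 and the allyl methylene carbon C5. C4 bears one hydrogen and is joined to the ketone carbon C2, which also bears an ethyl group and a double bond to O9. The allyl chain runs from C5 through C8 to the terminal methylene carbon C3, with its double bond drawn between C8 and C3. The new bond joins C4 to C3, the opposite end of that chain from C5. C3-C8 drops to a single bond, and C8-C5 rises to a double bond, which makes C5 the terminal methylene carbon. The product is an uncharged amino ketone, in which N6 is a dimethylamino nitrogen with three carbon substituents. Its C4 is a stereocentre, drawn with one defined configuration, that bears hydrogen, the dimethylamino group, the ketone carbon C2 and the allyl chain through C3. Reaction energies are differences between the reactant and the product, each at its lowest located minimum; all energies are electronic energies in the gas phase; the two levels differ in how the energy is computed, not in the structures: the geometries are those of B3LYP-D3(BJ)/def2-SVP. From B3LYP-D3(BJ)/def2-SVP to B3LYP-D3(BJ)/def2-TZVP this step's reaction energy goes from -30.9 kcal/mol to -28.8 kcal/mol, a shift of +2.1 kcal/mol. Over 67 counted steps of this class, the median shift is +5.5 kcal/mol and eight of ten fall between +1.5 kcal/mol and +6.6 kcal/mol; this step, one of those counted, lies inside that span. As to a further step of the class, the reaction energy at B3LYP-D3(BJ)/def2-TZVP is estimated as the one at B3LYP-D3(BJ)/def2-SVP plus 5.5 kcal/mol, usually to within 4.0 kcal/mol, that span's farthest reach from its median; the margin is on the shift between the two levels alone, not on how accurate either level is; a margin of more than half the median (4.0 kcal/mol on 5.5 kcal/mol) leaves the sign of the shift settled in eight cases of ten and its size open between +1.5 kcal/mol and +6.6 kcal/mol: what carries over is which way, not how far. For this step the rule yields -30.9 kcal/mol plus 5.5 kcal/mol, that is -25.4 kcal/mol; the value computed at B3LYP-D3(BJ)/def2-TZVP is -28.8 kcal/mol, a gap of 3.4 kcal/mol, inside the margin; taken over unchanged, the value at B3LYP-D3(BJ)/def2-SVP would lie 2.1 kcal/mol from the one at B3LYP-D3(BJ)/def2-TZVP: closer than the rule's estimate.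

How often such an estimate holds was counted on some computed cases of the class; for further cases it may hold less often.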